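Start with what sits around the reacting atoms in `C[CH2:3][CH:8](N)[NH:7][N:6]=[CH2:1]`. C8 carries an amino group and is joined on one side to N7, on the other to C3. C3 bears a methyl group and the hydrogen H3. N7 has one hydrogen of its own and is bonded to N6, and N6 is doubly bonded to the terminal methylene carbon C1. Counting round from C1 through N6, N7, C8 and C3 to H3 gives six atoms, so the hydrogen can reach C1 through a ring of six.

The whole change is `C[CH2:3][CH:8](N)[NH:7][N:6]=[CH2:1]>>[H]/[N:7]=[N:6]/[CH3:1].C/[CH:3]=[CH:8]\N`. The bond C1-H3 forms, H3-C3 breaks and N7-C8 breaks. As drawn, C8-C3 rises to a double bond, N6-N7 rises to a double bond, and C1-N6 drops to a single bond. Two fragments come out: the diazene `[H]/N=N/C` and the enamine `C/C=C\N`.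

From the structures alone, the forecaster reasoned that nothing beyond a cyclic shift of electrons was needed, so it expected a single event with one transition state. The forecaster thought the amino group on C8 would help the cleavage at that carbon and would stabilise the enamine. It reasoned that the bond to N7 should be a weak one and that a secondary hydrogen should move somewhat more easily than a primary one. The forecaster judged the products to be roughly level with the starting material or a little above, so it expected the transition state near the middle of the path. The barrier was expected to be reachable by heating but not easy. The forecaster assumed that the cyclic electron flow would couple the hydrogen transfer and the nitrogen-carbon cleavage, so that neither would clearly lead.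

Now follow the path itself. On conventions: unless something else is named, an energy here is an electronic energy at B3LYP-D3(BJ)/def2-SVP in the gas phase, and a barrier is counted from the minimum at the reactant end of the path. For the bonds, the bond orders are of Wiberg's kind, in the IAO basis and the charges are IAO charges.

How many stages are there? On the shape of the path: the blind forecast that the path would run in one stage holds: the path runs in one stage.

The place to look is the top, where the hydrogen sits between its two carbons and the gap between N7 and C8 can be read beside it. There, 68% into the stretch of the path in which the bonds change, the electronic energy at B3LYP-D3(BJ)/def2-SVP in the gas phase stands at 49.1 kcal/mol above the minimum at the reactant end of the path; C1-H3 is 1.45 Å long (bond order 0.39), H3-C3 is 1.32 Å long (0.50), N7-C8 is 2.38 Å long (0.24). On the position of that point: the blind forecast that the transition state would be central holds: judged by how far the bond changes have come, the transition state is central.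

Do the cleavage and the hydrogen transfer keep pace? The calculation gives that N7-C8 is half changed at 46% of the stretch of the path in which the bonds change, whereas C1-H3 is half changed at 70% of that stretch. On the sequence: the blind forecast that the two bonds would change together along the path does not hold: along the path N7-C8 changes before C1-H3.

How high is the climb? The calculation gives a 49.1 kcal/mol barrier in electronic energy above the minimum at the reactant end of the path at B3LYP-D3(BJ)/def2-SVP in the gas phase. Beside it stands a 53.4 kcal/mol barrier in electronic energy above the minimum at the reactant end of the path at ωB97M-V/def2-TZVP//B3LYP-D3(BJ)/def2-SVP in the gas phase. On the height: the blind forecast of 33.0 kcal/mol for the barrier in electronic energy above the minimum at the reactant end of the path at B3LYP-D3(BJ)/def2-SVP in the gas phase came out 16.1 kcal/mol too low.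

What remains is the product end, where the thing to check is whether H3 has settled on C1 and how the two fragments stand apart across N7 and C8. Close to the end of the stretch, 98% into the stretch of the path in which the bonds change, the electronic energy at B3LYP-D3(BJ)/def2-SVP in the gas phase stands at 31.9 kcal/mol above the minimum at the reactant end of the path; C1-H3 is 1.10 Å long (bond order 0.88), H3-C3 is 1.97 Å long (0.05), N7-C8 is 2.55 Å long (0.05). At this level the energy here lies higher than the forecaster guessed for the products, though the fragments have not yet fully parted.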